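`CC(C)[C:6](C)([CH3:5])[S@@:7](C)=[O:8]>>CC(C)[C:6](C)=[CH2:5].C[S:7][OH:8]`

`CC(=O)[C:6](C)([CH3:5])[S@@:7](C)=[O:8]>>CC(=O)[C:6](C)=[CH2:5].C[S:7][OH:8]`

The two reactions shown share their class: either one, taken from left to right as drawn, is a sulfoxide syn elimination.

A single group separates the two reactions: the isopropyl member has an isopropyl group on C6 where the acetyl member has an acetyl group. The left-hand side of each reaction is one molecule, a sulfoxide in which S7 is bonded to C6, to O8 and to a methyl group. C6 also carries C5, a methyl carbon that holds H5, and a second methyl group. The right-hand side of each is two molecules: an alkene built on C5 and C6, and a small molecule in which S7 bears a methyl group and O8, and O8 bears the former H5. In both reactions the H5-O8 bond is new, C5-C6 rises to a double bond and S7-O8 drops to a single bond, while H5-C5 and C6-S7 are gone. The changed group sits directly on C6, an atom whose bonds change, on each side: in the sulfoxide on the left and in the alkene on the right.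

Only the kind of energy changes; level and medium stay B3LYP-D3(BJ)/def2-SVP and the gas phase; a reaction energy is, for both members, the difference between the separate, relaxed molecules of the two sides, left-hand side subtracted from right-hand side; which member has the lower, that is the more negative, reaction energy is said only for differences above 1.0 kcal/mol; the four numbers rest on the structures optimised at B3LYP-D3(BJ)/def2-SVP, on which the harmonic frequencies are computed at the same level; each free energy is that of ideal gases at 1 atm and 298.15 K; both reactions split one molecule into two; the entropy gained with the new free motion enters only the free energy, with a minus sign.

Taken in electronic energy, the reaction energy is 12.0 kcal/mol in the isopropyl member's case and 13.6 kcal/mol in the acetyl member's: the isopropyl member is lower in reaction energy by 1.6 kcal/mol.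

In free energy, -4.3 kcal/mol is computed as the reaction energy of the isopropyl member, -1.8 kcal/mol as that of the acetyl member; the difference comes to 2.5 kcal/mol, and the lower value belongs to the isopropyl member.

Subtracting the isopropyl member's reaction energy from the acetyl member's gives the energy of a formal exchange: the acetyl member's reaction forwards, the isopropyl member's backwards.

As the kind of energy changes, the isopropyl member's reaction energy shifts by -16.3 kcal/mol, the acetyl member's by -15.4 kcal/mol; the difference between the two changes by 0.9 kcal/mol, from +1.6 kcal/mol to +2.5 kcal/mol.

For 74 pairs from 69 reactions of the class, a reaction energy shifts by 15.5 kcal/mol in the median, a difference by 0.8 kcal/mol (sizes only); eight in ten differences change by 1.5 kcal/mol at most; a lower member can be named in electronic energy in 47 pairs: in free energy the same member is lower in 40, the other in none, and the call is too close in 7; that count includes this pair.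

If a further pair from the class is to be judged, the difference in electronic energy serves as the estimate in free energy, to within 1.5 kcal/mol eight times out of ten; the lower member stays the lower in 40 of 47 pairs that can be ranked; the 0.8 kcal/mol of a difference compares with 15.5 kcal/mol for a reaction energy on its own: at least double; the 1.5 kcal/mol reflects how the differences scatter, not how accurate the harmonic treatment is.

For this pair the rule is off by 0.9 kcal/mol, a miss within the 1.5 kcal/mol that covers eight pairs in ten; the isopropyl member stays the lower member, in electronic energy and in free energy.

How often such an estimate holds was counted on some computed cases of the class; for further cases it may hold less often.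

With the geometries unchanged, a better level, ωB97M-V/def2-TZVP, gives electronic reaction energies of +17.4 kcal/mol for the isopropyl member and +17.9 kcal/mol for the acetyl member. By those values the two reaction energies are too close to rank. In free energy the same shift makes +2.5 kcal/mol for the acetyl member, which is uphill, not downhill.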